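`C[C:4](=O)[C:2](C)(N)[C:3](N)=[O:8]`

Start with a ring of four atoms at the saddle point of this step: C2, C3, O8 and C4, the atoms whose bonds change. Which molecule lies on each side of it? Here is the reaction as drawn: `C[C:4](=O)[C:2](C)(N)[C:3](N)=[O:8]>>C[C:4](=O)[O:8]/[C:3](N)=[C:2](\C)N`. Sorted by what happens to the bonds, this step stands with steps that start from one molecule, from two public data sets, recomputed at one level, in which likewise a carbon-oxygen bond forms, a carbon-carbon bond breaks, a carbon-carbon single bond becomes a double bond and a carbon-oxygen double bond becomes a single bond. In the steps of one class the same bonds change and the same ones share an atom; the members have at most 10 non-hydrogen atoms.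

Now take the reactant atom by atom with me. What is C2? It is a carbon with four single bonds: to a methyl group, to an amino group, to C3 and to C4. And C3? It is the carbon of a primary amide: it bears a second amino group and is double-bonded to O8. C4 is the carbonyl carbon of an acetyl group, with its own methyl group and its own oxygen. Which bonds change? C2-C4 breaks and C4-O8 forms. C2-C3 rises to a double bond, and C3-O8 drops to a single bond. What is new in the product? C4 now bears O8, which makes the acetyl group part of an ester, and O8 joins it to C3. The new double bond has O8 and an amino group on C3, and a methyl group and an amino group on C2.

In this class one molecule passes through the saddle point; level, geometries and harmonic frequencies: B3LYP-D3(BJ)/def2-SVP, gas phase; both barriers count from the minimum at the reactant end of the path. At absolute zero the vibrations still hold energy, the zero-point energy; its change up to the saddle point corrects the electronic barrier. The electronic barrier of this step, 57.3 kcal/mol, becomes 55.3 kcal/mol with zero-point energy: the correction amounts to -2.0 kcal/mol. In the 244 steps counted for this class the median correction is -2.4 kcal/mol, four in five from -3.3 kcal/mol to -1.3 kcal/mol; this step's correction lies inside that range. The rule to carry over: electronic barrier less 2.4 kcal/mol gives the barrier with zero-point energy, within 1.1 kcal/mol for at least four in five counted steps. 57.3 kcal/mol less 2.4 kcal/mol leaves 54.9 kcal/mol; computed: 55.3 kcal/mol; the gap, 0.4 kcal/mol, lies inside the margin.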